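`CO[C:8]1=[N:7][C@H:9](c2ccc(F)cc2)[CH2:6]1`

C6-C9 is the bond that has to break in `CO[C:8]1=[N:7][C@H:9](c2ccc(F)cc2)[CH2:6]1>>CO[C:8](/[N:7]=[CH:9]/c1ccc(F)cc1)=[CH2:6]`. As drawn, C6-C8 rises to a double bond, N7-C9 rises to a double bond, and C8-N7 drops to a single bond. As drawn, from left to right, this step is a four-electron ring opening of a 1-azetine. The reactant is a four-membered ring. C8 carries the methoxy group, C9 carries the fluorophenyl group and a hydrogen, and C6 is a methylene carbon joined to both. The product is an open chain in which C8 still holds the methoxy group and C6 has become a methylene end. How far has C6-C9 stretched at the saddle point, and how far have the other ring bonds moved by then? What happens to the charge at the two ends of the breaking bond? How high is the climb, and where does the step end? The charges are IAO charges and the bond orders are of Wiberg's kind, in the IAO basis, at B3LYP-D3(BJ)/def2-SVP. The optimised structures show C6-C9 at 1.57 Å at the reactant end of the path and then C6-C9 at 2.16 Å at the transition state. C6-C9 stands at 48% of its change in bond order. The saddle point has C6-C9 with a bond order of 0.53. The remaining ring bonds there show C6-C8 with a bond order of 1.25, N7-C9 with a bond order of 1.25 and C8-N7 with a bond order of 1.49. At the methylene end of the breaking bond, the calculation has a charge of -0.29 e on C6 at the reactant end of the path beside a charge of -0.39 e on C6 at the transition state. The carbon at the other end has a charge of 0.02 e on C9 at the reactant end of the path beside a charge of 0.05 e on C9 at the transition state. Along the path, the saddle point is central, and the path has a single stage. Now the energies. What follows is free energy (low modes after Grimme, 1 M) at ωB97X-D/def2-TZVP on geometries from B3LYP-D3(BJ)/def2-SVP in the gas phase wherever nothing else is named, with each barrier counted from the reactant at its lowest located minimum. The climb to the saddle point comes out as a barrier of 32.3 kcal/mol in free energy (low modes after Grimme, 1 M) above the reactant at its lowest located minimum at ωB97X-D/def2-TZVP//B3LYP-D3(BJ)/def2-SVP in the gas phase. The step closes with a reaction energy in free energy (low modes after Grimme, 1 M) between the separate, relaxed molecules of the two sides at ωB97X-D/def2-TZVP//B3LYP-D3(BJ)/def2-SVP in the gas phase that comes to -0.1 kcal/mol.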